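`CO[C:5]([CH:6]=[CH2:9])=[CH2:8].O=C/[CH:3]=[CH:4]/C(F)(F)F`

Student: What happens to the barrier of this ring closure when the methyl group on C5 of the diene is replaced by a methoxy group?

Tutor: Let us start with the drawings. In `O=C/[CH:3]=[CH:4]/C(F)(F)F`, the partner in both reactions, C3 bears the aldehyde group and C4 bears the trifluoromethyl group. The diene has C8 and C9 as its two methylene ends, with C5 and C6 between them. C5 carries the methoxy group in `[CH2:9]=[CH:6][C:5](=[CH2:8])OC` and the methyl group in `[CH2:9]=[CH:6][C:5](=[CH2:8])C`. We can call these the methoxy member and the methyl member. C9-C4 forms and C8-C3 forms, C9-C6, C5-C8 and C4-C3 each drop to a single bond, and C6-C5 rises to a double bond. The varied group stands on C5. C5 makes no new bond to the partner, and its neighbour C8 does.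

The forecaster reasoned that the aldehyde and trifluoromethyl groups would leave the partner short of electrons. It reasoned that the diene's highest occupied orbital would feed the partner's lowest empty one. The forecaster argued that a methoxy group would donate much more strongly than a methyl group. It expected that group to place orbital coefficient on C8, the carbon bonding to C3. The forecaster expected the methoxy member to have the lower barrier and guessed at the size of the gap.

The level is ωB97M-V/def2-TZVP//B3LYP-D3(BJ)/def2-SVP in the gas phase and the energies are given in electronic energy, unless something else is named; a barrier is counted from the separated molecules. Each member's transition state is the exo one; the endo paths are not compared here. Concerning the order of the two barriers, the blind forecast that the methoxy member would have the lower barrier does not hold: the barrier in electronic energy above the separated molecules at ωB97M-V/def2-TZVP//B3LYP-D3(BJ)/def2-SVP in the gas phase for the methyl member, 14.2 kcal/mol, is lower than that for the methoxy member, 16.1 kcal/mol. The blind forecast of 3.5 kcal/mol for the gap by which the methoxy member would lie below the other, both barriers taken in electronic energy above the separated molecules at ωB97M-V/def2-TZVP//B3LYP-D3(BJ)/def2-SVP in the gas phase, came out 5.4 kcal/mol too large. In the calculation, going from the methyl group to the methoxy group, the barrier in electronic energy above the separated molecules at ωB97M-V/def2-TZVP//B3LYP-D3(BJ)/def2-SVP in the gas phase of the methoxy member lies 1.9 kcal/mol above that of the methyl member.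

Now we can look inside the two transition states, one bond at a time. The charges are IAO charges and the bond orders are of Wiberg's kind, in the IAO basis, at B3LYP-D3(BJ)/def2-SVP. The group on C5 stands next to C8. The bond to ask about next is C8-C3. In the optimised structures, the methoxy member has C8-C3 at 2.46 Å at the transition state of the methoxy member, and the methyl member has C8-C3 at 2.49 Å at the transition state of the methyl member. Then comes C9-C4, at the other end of the diene. Here the methoxy member has C9-C4 at 2.07 Å at the transition state of the methoxy member, and the methyl member has C9-C4 at 2.10 Å at the transition state of the methyl member. Now set the two bonds of each member side by side. At the transition state of the methoxy member, C9-C4 is further along than C8-C3. C9-C4 is further along than C8-C3 at the transition state of the methyl member. As for the place on the path, the transition state is early in both members.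

Next, the charges on the reacting carbons. The two members are about the same in the charge on C9, the charge on C4 and the charge on C3, all at the transition state. C8 is the atom to look at here: the charge on C8 at the transition state of the methoxy member, -0.33 e, is more negative than that at the transition state of the methyl member, -0.26 e. Looking to the end of the step, the reaction energy in electronic energy between the separate, relaxed molecules of the two sides at ωB97M-V/def2-TZVP//B3LYP-D3(BJ)/def2-SVP in the gas phase for the methyl member, -50.4 kcal/mol, is lower than that for the methoxy member, -48.7 kcal/mol.

Which way does the barrier go with the charge on C8 at the transition state?

In this pair the lower barrier in electronic energy above the separated molecules at ωB97M-V/def2-TZVP//B3LYP-D3(BJ)/def2-SVP in the gas phase goes with the less negative charge on C8 at the transition state.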